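A: Two bonds change in `s1c(cc2c1cccc2)C[C@H]1C[N:9]2CCC1CC2.[CH3:8][Cl:2]>>c1ccc2sc(C[C@H]3C[N@+:9]4([CH3:8])CC[C@H]3CC4)cc2c1.[Cl-:2]`: N9-C8 forms and C8-Cl2 breaks.

B: What sits on those atoms?

A: N9 is the tertiary bridgehead nitrogen of a bicyclic amine, bonded to three ring carbons. C8 carries three hydrogens and Cl2. A benzothiophenylmethyl group stands on a ring carbon one atom removed from N9.

B: And the formal charges?

A: The reactants are neutral. In the product N9 bears a formal plus charge and Cl2 is chloride.

B: Name the step.

A: The change drawn is a displacement of halide from an alkyl halide by a tertiary amine.

B: Then the open questions. How far apart are N9 and C8 at the saddle point, how long is C8-Cl2 there, which partner gives up charge, and how high does the barrier lie?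

A: Take the two reference lengths for comparison. The computation yields a C8-Cl2 distance of 1.79 Å at the path's reactant end and N9-C8 measuring 1.51 Å at the product end.

B: And at the transition state?

A: The optimised structure has 1.93 Å for N9-C8 and 2.31 Å for C8-Cl2 at the saddle point.

B: Lengths leave the bond orders open. What are they?

A: A word on terms: GFN2-xTB yielded the Wiberg bond orders and the charges. The computation shows N9-C8 with a bond order of 0.41 at the saddle point alongside C8-Cl2 with a bond order of 0.51.

B: Which partner gives electrons?

A: On charge, the substrate has given up charge at the saddle point, and the chloromethane has taken up charge at the transition state.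

B: Now the energy.

A: For the energy, gas-phase electronic energy is meant, measured from the two partners' complex, unless said otherwise. The neural network potential OrbMol v2 supplied structures and energies.

B: How high is the step?

A: The step comes with a barrier that comes to 26.8 kcal/mol. The path began from a single starting conformer. The potential mimics ωB97M-V with def2-TZVPD.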